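B: Take `COC/[C:1](=[CH:9]/[CH-:6][N+:5](C)=[CH2:2])[CH3:8]>>COC[C:1](/[CH:9]=[CH:6]\[N:5](C)[CH3:2])=[CH2:8]`: what does it cost to carry H8 from C8 over to C2?

A: As drawn, from left to right, this step is a [1,6] shift of hydrogen from a methyl group, cis to the dipole on the far carbon of the vinyl group, to the methylene end of a vinyl azomethine ylide, giving an N-methyl-1-aminodiene.

B: Then read the two sides for me. Which bonds have to change?

A: H8 leaves C8 and ends on C2, so H8-C2 forms and H8-C8 breaks. On the left, C2 is doubly bonded to N5, which has the formal positive charge, and C6, bonded to N5, has the formal negative charge. C8 is a methyl carbon on C1, and C1 also bears a methoxymethyl group. N5 keeps its own methyl group on both sides. Going to the right, C8-C1 rises to a double bond and C9-C6 rises to a double bond, while C1-C9 drops to a single bond and N5-C2 drops to a single bond.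

B: Does all of that pass through a single saddle point, or is there an intermediate on the way?

A: The calculation locates a saddle point with a single imaginary frequency of 903i cm-1, and the path has a single stage.

B: Where is H8 at that point? Which carbon holds it closer?

A: The optimised structure has H8-C2 at 1.51 Å and H8-C8 at 1.28 Å at the transition state. For comparison, the structures on either side have H8-C8 at 1.11 Å at the reactant end of the path and H8-C2 at 1.11 Å at the product end of the path. Lengths are one measure, and there is a second: bond orders are Wiberg bond orders in the IAO basis and charges are IAO charges, at B3LYP-D3(BJ)/def2-SVP.

B: Then how far has each of the two bonds come?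

A: H8-C2 stands at 35% of its change in bond order at the transition state, and H8-C8 stands at 36% of its change in bond order. Put as a comparison, at the transition state, H8-C8 and H8-C2 are about equally far along.

B: Where does that place the saddle point between reactant and product?

A: The two forming and breaking bonds have made 36% of their change in bond order on average at the transition state, and the saddle point is early.

B: What about the chain of carbons and the nitrogen?

A: Of the pair drawn double on the right, the transition state has a C8-C1 bond order of 1.27 at the transition state and a C9-C6 bond order of 1.42. Of the pair drawn double on the left, it has a C1-C9 bond order of 1.43 and an N5-C2 bond order of 1.24.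

B: What charge does the travelling hydrogen carry?

A: H8 has 0.13 e on H8 at the reactant end of the path and 0.13 e on H8 at the transition state.

B: Now back to my question. What is the cost?

A: For the energies, the level is ωB97M-V/def2-TZVP//B3LYP-D3(BJ)/def2-SVP in the gas phase, the energies are given in electronic energy and a barrier is counted from the reactant at its lowest located minimum, unless something else is named. The calculation gives a barrier of 10.4 kcal/mol above the reactant at its lowest located minimum, in electronic energy at ωB97M-V/def2-TZVP//B3LYP-D3(BJ)/def2-SVP in the gas phase.

B: And where does the step end?

A: It ends with a -21.7 kcal/mol reaction energy between the reactant and the product, each at its lowest located minimum, in electronic energy at ωB97M-V/def2-TZVP//B3LYP-D3(BJ)/def2-SVP in the gas phase.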